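A: How high is the barrier in this cobalt step?

B: Start from the drawing. `[CoH:1]<-1(<-[C-]#[O+])(<-[C-]#[O+])(<-[P:3](C)(C)C)<-[CH:2](=[CH2:4]1)CN(c1c(Br)cccc1Br)C1NCCN=1>>[Co:1](<-[P:3](C)(C)C)(<-[C-]#[O+])(<-[C-]#[O+])[CH2:4][CH2:2]CN(c1c(cccc1Br)Br)C1=NCCN1`

A: What sits on the metal?

B: The ligands on Co1 at the start include trimethylphosphine and two carbon monoxide ligands. Beside them Co1 holds a hydride, H1, and the alkene C2-C4 side-on, and C2 carries a methylene arm ending in a nitrogen that bears a dibromophenyl group and a cyclic amidine.

A: And what happens to those atoms?

B: The step is an insertion of an alkene into a cobalt-hydrogen bond that gives the linear alkyl. C2-H1 forms while Co1-H1 and Co1-C2 turn into an agostic contact. The origin of both geometries and energies is OrbMol v2 (a neural network potential); OrbMol v2 imitates ωB97M-V/def2-TZVPD, and a small network trained at this level on like steps corrected both geometries and energies. All three points were treated as singlets.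

A: What did the forecast make of it?

B: The forecaster was given the structures, the type of step, the method and a remark on the start, but no number. The forecaster judged the cobalt saturated at the start and reasoned that insertion left an electron-poor alkyl with one open site, gaining a carbon-hydrogen bond while the metal gave up its hold on both hydride and alkene. It reasoned that the alkene first had to turn into the plane of the Co1-H1 bond, and it charged a good share of the barrier to that turn. It judged the hydride very mobile and expected the phosphine to make the metal electron-rich, loosening the hydride towards C2. It also expected some crowding at C2 as the arm with the dibromoaryl and cyclic amidine groups swung away from the phosphine, and it settled on a moderate barrier. It reasoned that a beta-agostic contact, or a weak contact with the pendant nitrogen or bromine, offset part of the lost saturation, and it expected a step slightly uphill. For the saddle point it expected a tight arrangement with the hydride still largely on the metal, the bond to cobalt stretched only a little and the new bond from C2 to H1 still long.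

A: And the calculation?

B: Counting starts at the starting minimum, with gas-phase electronic energy. The step crosses an 11.4 kcal/mol barrier. The path began from a single initial conformer. For the barrier the guess came to 13.0 kcal/mol, 1.6 kcal/mol too high. The step ends 1.9 kcal/mol above its start. For the end minus the start the forecast came to 3.0 kcal/mol, 1.1 kcal/mol too high.

A: What do the moving atoms do?

B: C2-H1 is 1.63 Å at the top of the barrier and 1.17 Å in the final form. The guess for C2-H1 at the saddle, 1.68 Å, proved 0.05 Å too long. Co1-H1 runs from 1.47 Å in the starting form to 1.49 Å at the top of the barrier and to 1.74 Å in the final form. For Co1-H1 in the transition state the forecast was 1.53 Å, 0.04 Å too long. At the top of the barrier Co1-C2 reads 2.10 Å; it is 2.05 Å in the starting form and 2.22 Å in the final form. In the starting form C2-C4 is 1.40 Å, at the top of the barrier 1.41 Å, in the final form 1.50 Å. At the top of the barrier Co1-C4 is 2.05 Å, in the final form 1.95 Å. At the top of the barrier the angle C4-Co1-H1 comes to 86°. At the top of the barrier the angle Co1-H1-C2 comes to 84°.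

A: How do the alkene and the phosphine sit along the way?

B: At the start the alkene lies across the line from Co1 to H1, and at the transition state it is still partly turned. At the start P3 stands beside H1 on Co1, and at the end it still stands beside H1. At the end H1 and C2 are held by Co1 in an agostic contact, which the drawing leaves out.

A: What stays outside this account?

B: This is a single step of the cycle, from a complex taken as already formed. Forms with the ligands rearranged were not computed. No other reactive group of the molecule was examined. Zero-point energy is left out of the electronic energies, and a hydrogen moves in this step. Which carbon ends on cobalt was set by the drawing and not found by the calculation.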